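In `CCC[C:6]#[C:2][C:7](C)(C)[O:8][S:9]C>>CCC[C:6](=[C:2]=[C:7](C)C)[S@:9](C)=[O:8]`, C7 bears two methyl groups and the oxygen O8, C6 bears a propyl chain, and S9 bears a methyl group. C2 carries no substituent of its own: it stands between C6, to which it is triple-bonded, and C7. On the right of the arrow S9 is bonded to C6, O8 remains bonded to S9, and C2 is the central carbon of an allene. C6-S9 forms and C7-O8 breaks. At the transition state, the reacting atoms S9, O8, C7, C2 and C6 form a ring of five atoms.

As drawn, from left to right, this step is a [2,3]-sigmatropic rearrangement of a propargylic sulfenate to an allenyl sulfoxide.

From these structures one would expect a single cyclic transition state in which no charges are generated. The forecaster reasoned that the tertiary carbon C7 should lower the barrier, and that the methyl group on S9 should leave the approach of sulfur to C6 unobstructed. The forecaster argued that the propyl chain on C6 should add some stabilization to the new carbon-sulfur bond. The drive should come mainly from turning a weak sulfur-oxygen single bond into a strong sulfoxide bond. Turning the internal alkyne into the allene should cost little, and the balance should lie clearly downhill.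

For what the calculation finds, unless something else is named, barriers are counted from the reactant at its lowest located minimum and given in electronic energy, in the gas phase, at ωB97M-V/def2-TZVP//B3LYP-D3(BJ)/def2-SVP. The calculation gives this step a 22.5 kcal/mol barrier above the reactant at its lowest located minimum, in electronic energy at ωB97M-V/def2-TZVP//B3LYP-D3(BJ)/def2-SVP in the gas phase. The blind forecast of 19.0 kcal/mol for the barrier in electronic energy above the reactant at its lowest located minimum at ωB97M-V/def2-TZVP//B3LYP-D3(BJ)/def2-SVP in the gas phase turned out 3.5 kcal/mol too low.

The same saddle point can be quoted in other kinds of energy, each a correct number of its own. Zero-point energy enters first: the barrier, counted from the reactant at its lowest located minimum, falls by 1.6 kcal/mol when electronic energy with zero-point energy takes the place of electronic energy at B3LYP-D3(BJ)/def2-SVP in the gas phase. In that kind of energy, the calculation arrives at a 20.9 kcal/mol barrier above the reactant at its lowest located minimum, in electronic energy with zero-point energy at ωB97M-V/def2-TZVP//B3LYP-D3(BJ)/def2-SVP in the gas phase. Enthalpy comes next, with a 20.9 kcal/mol barrier above the reactant at its lowest located minimum, in enthalpy at ωB97M-V/def2-TZVP//B3LYP-D3(BJ)/def2-SVP in the gas phase. Free energy follows, with a 20.9 kcal/mol barrier above the reactant at its lowest located minimum, in free energy (harmonic, 1 atm) at ωB97M-V/def2-TZVP//B3LYP-D3(BJ)/def2-SVP in the gas phase. Grimme's treatment of low modes gives each vibration an entropy between that of a harmonic oscillator and that of a free rotor, the softer the vibration the closer to the rotor, while zero-point energy and enthalpy stay harmonic. With those low modes, the calculation has a 20.9 kcal/mol barrier above the reactant at its lowest located minimum, in free energy (low modes after Grimme, 1 atm) at ωB97M-V/def2-TZVP//B3LYP-D3(BJ)/def2-SVP in the gas phase. The standard state is the remaining choice, and it appears in a 20.9 kcal/mol barrier above the reactant at its lowest located minimum, in free energy (harmonic, 1 M) at ωB97M-V/def2-TZVP//B3LYP-D3(BJ)/def2-SVP in the gas phase and in a 20.9 kcal/mol barrier above the reactant at its lowest located minimum, in free energy (low modes after Grimme, 1 M) at ωB97M-V/def2-TZVP//B3LYP-D3(BJ)/def2-SVP in the gas phase.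

The starting point of the count is a separate choice. Back in electronic energy, the path itself has a 22.5 kcal/mol barrier above the minimum at the reactant end of the path, in electronic energy at ωB97M-V/def2-TZVP//B3LYP-D3(BJ)/def2-SVP in the gas phase.

Where the step leads is the remaining question. It ends in the allenyl sulfoxide `CCCC(=C=C(C)C)[S@](C)=O`. The path closes with a 1.1 kcal/mol reaction energy between the minima at the two ends of the path, in electronic energy at ωB97M-V/def2-TZVP//B3LYP-D3(BJ)/def2-SVP in the gas phase. The same path has an 8.9 kcal/mol reaction energy between the minima at the two ends of the path, in electronic energy at B3LYP-D3(BJ)/def2-SVP in the gas phase. Reactant and product carry a 0.3 kcal/mol reaction energy between the reactant and the product, each at its lowest located minimum, in electronic energy at ωB97M-V/def2-TZVP//B3LYP-D3(BJ)/def2-SVP in the gas phase. The blind forecast of -20.0 kcal/mol for the reaction energy in electronic energy between the reactant and the product, each at its lowest located minimum at ωB97M-V/def2-TZVP//B3LYP-D3(BJ)/def2-SVP in the gas phase turned out 20.3 kcal/mol too low. By experiment this kind of rearrangement runs downhill, even where a calculation makes it uphill: in solution, propargylic sulfenates as a rule turn wholly into the allenyl sulfoxides.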